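Look at the two ends of this chain before anything else: `O=[C:2]=[CH:8]/[CH:3]=[CH:7]\[CH:9]=[CH:5]/C(F)(F)F>>O=[C:2]1[CH:8]=[CH:3][CH:7]=[CH:9][C@@H:5]1C(F)(F)F`. At one end sits C2, the ketene carbon, with its oxygen on one side and C8 on the other. At the other end sits C5, which carries one hydrogen and the trifluoromethyl group. What has to change? C2-C5 forms. C8-C3 and C7-C9 each rise to a double bond. C2-C8, C3-C7 and C9-C5 each drop to a single bond. The product is drawn as a six-membered ring with a ketone oxygen.

As drawn, from left to right, this step is a six-electron ring closure of a dienylketene to a cyclohexa-2,4-dienone.

So how high is the barrier? And when somebody quotes "the barrier", which number do they mean? Does it move with the kind of energy, with the level, with the medium? Let us settle the ground first: the level is ωB97M-V/def2-TZVP//B3LYP-D3(BJ)/def2-SVP in the gas phase and the energies are given in electronic energy, unless something else is named; a barrier is counted from the minimum at the reactant end of the path.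

Start with the bare electronic energy, where the calculation gives a barrier in electronic energy above the minimum at the reactant end of the path at ωB97M-V/def2-TZVP//B3LYP-D3(BJ)/def2-SVP in the gas phase that comes to 16.8 kcal/mol. Zero-point energy is the vibrational energy that a molecule keeps even at absolute zero. With that term included, you have a barrier in electronic energy with zero-point energy above the minimum at the reactant end of the path at ωB97M-V/def2-TZVP//B3LYP-D3(BJ)/def2-SVP in the gas phase that comes to 16.5 kcal/mol. Next in line is enthalpy, and there you read a barrier in enthalpy above the minimum at the reactant end of the path at ωB97M-V/def2-TZVP//B3LYP-D3(BJ)/def2-SVP in the gas phase that comes to 15.8 kcal/mol. What about free energy? The harmonic treatment brings a barrier in free energy (harmonic, 1 atm) above the minimum at the reactant end of the path at ωB97M-V/def2-TZVP//B3LYP-D3(BJ)/def2-SVP in the gas phase that comes to 17.6 kcal/mol. Give the low modes their own treatment and you get a barrier in free energy (low modes after Grimme, 1 atm) above the minimum at the reactant end of the path at ωB97M-V/def2-TZVP//B3LYP-D3(BJ)/def2-SVP in the gas phase that comes to 17.4 kcal/mol. And the standard state? Switching it in the harmonic treatment brings a barrier in free energy (harmonic, 1 M) above the minimum at the reactant end of the path at ωB97M-V/def2-TZVP//B3LYP-D3(BJ)/def2-SVP in the gas phase that comes to 17.6 kcal/mol. The same switch with the low modes treated apart brings a barrier in free energy (low modes after Grimme, 1 M) above the minimum at the reactant end of the path at ωB97M-V/def2-TZVP//B3LYP-D3(BJ)/def2-SVP in the gas phase that comes to 17.4 kcal/mol.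

Now keep the saddle point and the minima, and change the level. What then? The barrier in electronic energy above the minimum at the reactant end of the path in the gas phase, always with the saddle point and the minima on both sides as optimised at B3LYP-D3(BJ)/def2-SVP, comes to 12.4 kcal/mol at B3LYP-D3(BJ)/def2-SVP, 11.7 kcal/mol at B3LYP-D3(BJ)/6-31G(d), 14.7 kcal/mol at M06-2X/6-31G(d), 17.0 kcal/mol at ωB97X-D/6-311+G(d,p) and 16.8 kcal/mol at ωB97M-V/def2-TZVP. Measure each against the level of the geometry itself. Begin with the basis set alone: set against B3LYP-D3(BJ)/def2-SVP, B3LYP-D3(BJ)/6-31G(d)//B3LYP-D3(BJ)/def2-SVP moves the barrier, counted from the minimum at the reactant end of the path, by 0.7 kcal/mol, which counts as about the same, both in electronic energy in the gas phase. Change the functional as well, and set against B3LYP-D3(BJ)/def2-SVP, M06-2X/6-31G(d)//B3LYP-D3(BJ)/def2-SVP raises the barrier, counted from the minimum at the reactant end of the path, by 2.3 kcal/mol, both in electronic energy in the gas phase. For the third comparison, set against B3LYP-D3(BJ)/def2-SVP, ωB97X-D/6-311+G(d,p)//B3LYP-D3(BJ)/def2-SVP raises the barrier, counted from the minimum at the reactant end of the path, by 4.6 kcal/mol, both in electronic energy in the gas phase.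

One question remains, the medium, so wrap the structures in a continuum and ask again. For the first solvent, going from the gas phase to a conductor-like polarizable continuum model of toluene at B3LYP-D3(BJ)/def2-SVP, in electronic energy, moves the barrier, counted from the minimum at the reactant end of the path, by 0.1 kcal/mol, which counts as about the same, and going from the gas phase to the SMD (solvation model based on density) continuum model of toluene at B3LYP-D3(BJ)/def2-SVP, in electronic energy, moves the barrier, counted from the minimum at the reactant end of the path, by 0.1 kcal/mol, which counts as about the same. For the second solvent, going from the gas phase to a conductor-like polarizable continuum model of acetonitrile at B3LYP-D3(BJ)/def2-SVP, in electronic energy, moves the barrier, counted from the minimum at the reactant end of the path, by 0.3 kcal/mol, which counts as about the same, and going from the gas phase to the SMD (solvation model based on density) continuum model of acetonitrile at B3LYP-D3(BJ)/def2-SVP, in electronic energy, moves the barrier, counted from the minimum at the reactant end of the path, by 0.3 kcal/mol, which counts as about the same.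

Where does all this lead? The step has a reaction energy of -28.4 kcal/mol in electronic energy between the minima at the two ends of the path at ωB97M-V/def2-TZVP//B3LYP-D3(BJ)/def2-SVP in the gas phase. It also shows a reaction energy of -28.3 kcal/mol in electronic energy between the minima at the two ends of the path at B3LYP-D3(BJ)/def2-SVP in the gas phase.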